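`C/[N:2]=[CH:3]/[O:6][CH:1]=O>>C[N:2]([CH:3]=[O:6])[CH:1]=O`

`C/[N:2]=[CH:3]/[O:6][C:1](=O)C1OCCO1>>C[N:2]([CH:3]=[O:6])[C:1](=O)C1OCCO1`

Read from left to right, both reactions drawn here are of one class: each is a Mumm rearrangement.

The core is the same in the hydrogen member and the 1,3-dioxolan-2-yl member: a methyl group on N2, a double bond from N2 to C3, one hydrogen on C3, and O6 linking C3 to the carbonyl carbon C1. Each starting molecule therefore carries its acyl group on oxygen. In both reactions that acyl group passes from oxygen to nitrogen: N2-C1 forms and O6-C1 breaks. C3-O6 rises to a double bond, and C3-N2 drops to a single bond.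

The one group that is changed sits on C1, an atom that gains one bond and loses another. In the hydrogen member that group is a plain hydrogen. In the 1,3-dioxolan-2-yl member it is the group of the member's name. This group is a five-membered ring of three carbons and two oxygens, joined through the carbon between the two oxygens, and none of its ring bonds changes. Each product has a nitrogen bearing the methyl group and two carbonyl groups. C3 is now a formyl carbon with O6 as its carbonyl oxygen, and C1 keeps its own carbonyl oxygen and its group.

The numbers compared are electronic energies in the gas phase; each structure is the one optimised at B3LYP-D3(BJ)/def2-SVP, whatever the level of its energy; which barrier is the lower is said only for gaps over 1.0 kcal/mol; both members' barriers are counted from the reactant at its lowest located minimum.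

At B3LYP/def2-SVP, the hydrogen member has a barrier of 23.0 kcal/mol and the 1,3-dioxolan-2-yl member one of 18.9 kcal/mol; the 1,3-dioxolan-2-yl member's is the lower by 4.1 kcal/mol.

At B3LYP-D3(BJ)/def2-SVP the barrier is 22.8 kcal/mol for the hydrogen member and 17.0 kcal/mol for the 1,3-dioxolan-2-yl member: the 1,3-dioxolan-2-yl member has the lower barrier, by 5.8 kcal/mol.

Between B3LYP/def2-SVP and B3LYP-D3(BJ)/def2-SVP the two barriers move by -0.2 kcal/mol (the hydrogen member) and -1.9 kcal/mol (the 1,3-dioxolan-2-yl member); taken as the 1,3-dioxolan-2-yl member's barrier less the hydrogen member's, the gap is -4.1 kcal/mol at B3LYP/def2-SVP and -5.8 kcal/mol at B3LYP-D3(BJ)/def2-SVP, a move of 1.7 kcal/mol.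

Among 136 counted pairs that 109 reactions of the class form, a single barrier moves by a median of 1.3 kcal/mol, the gap of a pair by a median of 0.6 kcal/mol, signs left aside; eight of ten gaps stay within 1.4 kcal/mol; of the 92 pairs whose gap is called at B3LYP/def2-SVP, the order at B3LYP-D3(BJ)/def2-SVP is the same in 67, the reverse in none and too close to call in 25; this pair is one of those counted.

Where a further pair of the class comes in, the gap at B3LYP-D3(BJ)/def2-SVP is usually found within 1.4 kcal/mol of the gap at B3LYP/def2-SVP; a single barrier is another matter: its median move, 1.3 kcal/mol, is at least twice the gap's, 0.6 kcal/mol; these numbers leave aside how near either level comes to the truth.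

Worked on this pair: a move of 1.7 kcal/mol, beyond the allowance of 1.4 kcal/mol; the pair's order holds: the 1,3-dioxolan-2-yl member has the lower barrier at B3LYP/def2-SVP and at B3LYP-D3(BJ)/def2-SVP.

How often such an estimate holds was counted on some computed cases of the class; for further cases it may hold less often.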